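`C[C-:8]([CH:5]=[CH2:3])[N+:1]#[C:2]C`

Methyl groups sit on two carbons of the reaction as drawn, on C2 at the end of the triple bond and on C8 next to N1, and C3 is an unsubstituted methylene end: `C[C-:8]([CH:5]=[CH2:3])[N+:1]#[C:2]C>>C[C:8]1=[CH:5][CH2:3][C:2](C)=[N:1]1`. The step drawn here, read from left to right, is a 1,5-electrocyclisation of a C-vinyl nitrile ylide. The reactant is an open chain with C2 and C3 at its two ends, a formal negative charge on C8 and a formal positive charge on N1. The product is a neutral five-membered ring containing one nitrogen, N1. The one new bond is C2-C3, which joins the two ends of the chain and closes the ring. C5-C3 drops to a single bond, and C8-C5 rises to a double bond. The triple bond at C2 is drawn in the product as a carbon-nitrogen double bond, and both formal charges are gone. No bond breaks in the drawing. The geometries, the harmonic frequencies and the energies all come from one level, B3LYP-D3(BJ)/def2-SVP in the gas phase; the class is one in which one molecule becomes another; a reaction energy here is the product side's energy less the reactant side's, taken between the reactant and the product, each at its lowest located minimum. This step has an electronic reaction energy of -42.4 kcal/mol; with zero-point energy it stands at -40.6 kcal/mol: a correction of +1.8 kcal/mol. The correction is a change in zero-point energy, the energy that every vibration keeps even at absolute zero: as many molecules leave as entered, and what changes is how stiff the vibrations are. For the 14,077 computed steps of whatever class in which one molecule becomes another, the largest with 26 non-hydrogen atoms, the median of the corrections is 0.0 kcal/mol and four in five fall between -0.9 kcal/mol and +1.8 kcal/mol; without a class to go by, the estimate is the electronic reaction energy itself, give or take 1.8 kcal/mol. Counting this class alone, 99 steps give a median correction of +1.9 kcal/mol, four in five between +1.6 kcal/mol and +2.1 kcal/mol; this step's own correction lies inside that range. The finer rule puts the reaction energy with zero-point energy of a further step of the class at its electronic reaction energy plus 1.9 kcal/mol, margin 0.3 kcal/mol, as far as that range reaches from the median; a margin here is on the correction alone, not on the reaction energy's own accuracy. This step by the coarser rule: -42.4 kcal/mol unchanged, against -40.6 kcal/mol from the calculation, a gap of 1.8 kcal/mol, inside that rule's margin of 1.8 kcal/mol. By the class's rule the estimate is -42.4 kcal/mol plus 1.9 kcal/mol, or -40.5 kcal/mol: a gap of 0.1 kcal/mol to the computed -40.6 kcal/mol, inside that rule's margin of 0.3 kcal/mol; here the class's rule comes nearer. With the geometries unchanged, a better level, ωB97M-V/def2-TZVP, gives this step an electronic reaction energy of -52.0 kcal/mol.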